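At the reactant end of the path, before any bond has started to change, stands the molecule `COC(=O)c1ccc([C:7]#[N+:2][N-:1][C:8](C)=[O:4])cc1`, and at the other end lies `COC(=O)c1ccc(-[c:7]2[n:2][n:1][c:8](C)[o:4]2)cc1`. The step drawn here, read from left to right, is a ring closure of an N-acyl nitrile imine to a 1,3,4-oxadiazole.

Reading the reactant along its chain of heavy atoms, one passes from a benzene ring to C7, from C7 to N2, from N2 to N1, from N1 to C8, and from C8 to O4. C7 is joined to N2 by a triple bond as drawn, N2 carries a formal positive charge, and N1 carries a formal negative charge. N1 is joined to the carbonyl carbon C8 by a single bond, and C8 is joined to O4 by a double bond. The reactant as drawn holds one ring, the benzene ring.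

The groups at the reacting atoms are few. C7 carries the benzene ring directly, and at the position para to C7 that ring bears a methyl ester group. C8 carries a methyl group, and with O4 it makes up an acetyl group on N1. No hydrogen stands on C7, N2, N1 or C8.

One new bond turns this chain into the product: C7-O4 forms, joining the two ends of the chain. No bond breaks in the step, and no atom enters or leaves. C7-N2 drops from a triple to a double bond. N1-C8 rises to a double bond. C8-O4 drops to a single bond. The two nitrogen atoms stay bonded to each other, the benzene ring stays on C7, and the methyl group stays on C8. None of the bonds of the ester group changes.

The product as drawn holds two rings, the benzene ring and a new five-membered ring with two carbon atoms, two adjacent nitrogen atoms and one oxygen atom. That new ring runs from C7 to N2, N1, C8 and O4, and back to C7. Both formal charges of the reactant are gone from the drawn product.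

Counted from the minimum at the reactant end of the path, the energies are electronic, at B3LYP-D3(BJ)/def2-SVP in the gas phase; how far a bond has come is measured by the share made of its change in Wiberg bond order from end to end of the path. 6.0 kcal/mol up to the saddle point, -33.1 kcal/mol from end to end of the path. At the saddle point C7-O4 measures 2.32 Å (bond order 0.21). The 44 steps of its class, computed alike, have a median of 16% for how far the forming bond has come at the saddle point, and eight of ten lie between 16% and 17%; here it is 16%: this step lies at the lower edge of that span, within a point of its end. Up to a reaction energy of -31.9 kcal/mol, their median, these steps make up the more downhill half, with saddle points at a median of 16%; the other half at 17%: within a point of each other: in this class the two halves do not part; this step is of the more downhill half. Its class beside two others computed alike, in the order of their median reaction energies; each gives that median and the median of how far the bonds have come at the saddle points: this step's own class, 44 steps: -31.9 kcal/mol, 16%; 39 steps of the kind a 1,3-dipolar cycloaddition of a nitrone to an imine: -12.6 kcal/mol, 44%; 82 steps of the kind a loss of dihydrogen from a cyclohexa-1,4-diene to an arene: -2.6 kcal/mol, 48%. In this step's class the bonds have come within one point of the class's median in eight of ten or more of the steps: so much to allow for on a next step of the class. With the geometries unchanged, a better level, ωB97M-V/def2-TZVP, gives this step a reaction energy of -42.2 kcal/mol. At ωB97M-V/def2-TZVP the median reaction energy for this step's class would be about -41 kcal/mol in place of -31.9 kcal/mol.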